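The bonds at stake stand in `CS(=O)(=O)[N:1]=[N+:6]=[N-:9].CC/[CH:8]=[CH:4]/C>>CC[C@@H:8]1[N:9]=[N:6][N:1](S(C)(=O)=O)[C@H:4]1C`: N1-C4 forms, and N9-C8 forms. C4-C8 drops to a single bond, and N1-N6 drops to a single bond. N1 bears the sulfonyl group, C4 the methyl group and C8 the ethyl group. The product holds a five-membered ring of N1, N6, N9, C8 and C4. As drawn, from left to right, this step is a 1,3-dipolar cycloaddition of an azide to an alkene.

What has to be known next? How high is the barrier of this one saddle point, and does that question have one answer? Which kind of energy, which level of theory and which medium stand behind a quoted number? A number needs its terms: here the level is ωB97M-V/def2-TZVP//B3LYP-D3(BJ)/def2-SVP in the gas phase, energies are told in electronic energy and a barrier is measured from the separated molecules, save where something else is named. On those terms the saddle point stands at a barrier of 18.3 kcal/mol at ωB97M-V/def2-TZVP//B3LYP-D3(BJ)/def2-SVP in the gas phase, in electronic energy, above the separated molecules.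

What does the zero-point energy do to that figure? With this term the calculation has a barrier of 19.5 kcal/mol at ωB97M-V/def2-TZVP//B3LYP-D3(BJ)/def2-SVP in the gas phase, in electronic energy with zero-point energy, above the separated molecules. Put as a shift, going from electronic energy to electronic energy with zero-point energy at B3LYP-D3(BJ)/def2-SVP in the gas phase raises the barrier, counted from the separated molecules, by 1.2 kcal/mol.

The enthalpy of activation is the enthalpy of the saddle point counted from that of the separated molecules. Here it comes out as a barrier of 19.0 kcal/mol at ωB97M-V/def2-TZVP//B3LYP-D3(BJ)/def2-SVP in the gas phase, in enthalpy, above the separated molecules. Put as a shift, going from electronic energy to enthalpy at B3LYP-D3(BJ)/def2-SVP in the gas phase moves the barrier, counted from the separated molecules, by 0.7 kcal/mol: the two values count as about the same.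

Free energy is the next thing to ask about, and the saddle point now stands at a barrier of 32.5 kcal/mol at ωB97M-V/def2-TZVP//B3LYP-D3(BJ)/def2-SVP in the gas phase, in free energy (harmonic, 1 atm), above the separated molecules. As a shift, going from electronic energy to free energy (harmonic, 1 atm) at B3LYP-D3(BJ)/def2-SVP in the gas phase raises the barrier, counted from the separated molecules, by 14.2 kcal/mol.

What of the treatment of the low modes? The calculation answers with a barrier of 33.2 kcal/mol at ωB97M-V/def2-TZVP//B3LYP-D3(BJ)/def2-SVP in the gas phase, in free energy (low modes after Grimme, 1 atm), above the separated molecules. As a shift, going from electronic energy to free energy (low modes after Grimme, 1 atm) at B3LYP-D3(BJ)/def2-SVP in the gas phase raises the barrier, counted from the separated molecules, by 14.9 kcal/mol.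

And the standard state? Changing it brings a barrier of 30.6 kcal/mol at ωB97M-V/def2-TZVP//B3LYP-D3(BJ)/def2-SVP in the gas phase, in free energy (harmonic, 1 M), above the separated molecules. With the low modes treated as above, the figure is a barrier of 31.3 kcal/mol at ωB97M-V/def2-TZVP//B3LYP-D3(BJ)/def2-SVP in the gas phase, in free energy (low modes after Grimme, 1 M), above the separated molecules. As shifts, going from electronic energy to free energy (harmonic, 1 M) at B3LYP-D3(BJ)/def2-SVP in the gas phase raises the barrier, counted from the separated molecules, by 12.3 kcal/mol, and going from electronic energy to free energy (low modes after Grimme, 1 M) at B3LYP-D3(BJ)/def2-SVP in the gas phase raises the barrier, counted from the separated molecules, by 13.0 kcal/mol.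

What of the level of theory? Keep the structures and ask again: level after level on the same structures (the saddle point and the minima on both sides, from B3LYP-D3(BJ)/def2-SVP), the barrier in electronic energy above the separated molecules in the gas phase reads 11.1 kcal/mol at B3LYP-D3(BJ)/def2-SVP, 10.0 kcal/mol at B3LYP-D3(BJ)/6-31G(d), 15.4 kcal/mol at M06-2X/6-31G(d), 16.3 kcal/mol at ωB97X-D/6-311+G(d,p) and 18.3 kcal/mol at ωB97M-V/def2-TZVP. Two of these can also be set against the level of the geometry. With B3LYP-D3(BJ)/def2-SVP as the reference, M06-2X/6-31G(d)//B3LYP-D3(BJ)/def2-SVP gives a barrier, counted from the separated molecules, that is 4.3 kcal/mol higher, in electronic energy in the gas phase. With B3LYP-D3(BJ)/def2-SVP as the reference, ωB97X-D/6-311+G(d,p)//B3LYP-D3(BJ)/def2-SVP gives a barrier, counted from the separated molecules, that is 5.2 kcal/mol higher, in electronic energy in the gas phase.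

Does a surrounding medium shift the barrier? For acetonitrile, at B3LYP-D3(BJ)/def2-SVP, in electronic energy, a conductor-like polarizable continuum model of acetonitrile in place of the gas phase raises the barrier, counted from the separated molecules, by 1.1 kcal/mol, and at B3LYP-D3(BJ)/def2-SVP, in electronic energy, the SMD (solvation model based on density) continuum model of acetonitrile in place of the gas phase moves the barrier, counted from the separated molecules, by 0.1 kcal/mol: the two values count as about the same. For toluene, at B3LYP-D3(BJ)/def2-SVP, in electronic energy, a conductor-like polarizable continuum model of toluene in place of the gas phase moves the barrier, counted from the separated molecules, by 0.7 kcal/mol: the two values count as about the same, and at B3LYP-D3(BJ)/def2-SVP, in electronic energy, the SMD (solvation model based on density) continuum model of toluene in place of the gas phase moves the barrier, counted from the separated molecules, by 0.3 kcal/mol: the two values count as about the same.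

Where does the step lead? The step has a reaction energy of -21.5 kcal/mol at B3LYP-D3(BJ)/def2-SVP in the gas phase, in electronic energy, between the minima at the two ends of the path. The step has a reaction energy of -26.9 kcal/mol at ωB97M-V/def2-TZVP//B3LYP-D3(BJ)/def2-SVP in the gas phase, in electronic energy, between the minima at the two ends of the path.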